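`C[C:1]([O:3][C@@H:2](c1cccc([N+](=O)[O-])c1)[CH:5]=[CH2:9])=[CH2:7]`

The question is what replacing the 3-nitrophenyl group on C2 by a 2-furyl group does to the barrier and the transition state of the rearrangement `C[C:1]([O:3][C@@H:2](c1cccc([N+](=O)[O-])c1)[CH:5]=[CH2:9])=[CH2:7]>>C[C:1](=[O:3])[CH2:7][CH2:9]/[CH:5]=[CH:2]/c1cccc([N+](=O)[O-])c1`. As drawn, C2 carries O3, the vinyl carbon C5 and the 3-nitrophenyl ring, with the nitro group meta to the ring carbon bonded to C2. C1 carries O3, a methyl group and the methylene end C7, and C9 is the methylene end on C5. In the 2-furyl member `[CH2:9]=[CH:5][C@H:2]([O:3][C:1](=[CH2:7])C)c1ccco1` the ring on C2 is a furan joined through the carbon next to its oxygen, and the rest of the molecule is unchanged. The varied group sits directly on C2, an atom that loses a bond. C7-C9 forms and O3-C2 breaks, while C1-O3 and C2-C5 rise to double bonds and C7-C1 and C5-C9 drop to single bonds.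

From the structures the forecaster expected positive character to gather at C2 as O3-C2 loosened. It reasoned that the 2-furyl ring would feed electron density into C2 and ease that charge. The forecaster thought the nitro group would drain density from C2 and raise the barrier. The forecaster concluded that the 2-furyl member would have the lower barrier by a clear gap.

The level is ωB97M-V/def2-TZVP//B3LYP-D3(BJ)/def2-SVP in the gas phase, the energies are given in electronic energy and a barrier is counted from the reactant at its lowest located minimum, unless something else is named. On the order of the two members, the blind forecast that the 2-furyl member would have the lower barrier holds: the barrier in electronic energy above the reactant at its lowest located minimum at ωB97M-V/def2-TZVP//B3LYP-D3(BJ)/def2-SVP in the gas phase for the 2-furyl member, 28.6 kcal/mol, is lower than that for the 3-nitrophenyl member, 29.7 kcal/mol. The blind forecast of 2.5 kcal/mol for the gap by which the 2-furyl member would lie below the other, both barriers taken in electronic energy above the reactant at its lowest located minimum at ωB97M-V/def2-TZVP//B3LYP-D3(BJ)/def2-SVP in the gas phase, came out 1.4 kcal/mol too large, which counts as a hit. As a plain difference, the barrier in electronic energy above the reactant at its lowest located minimum at ωB97M-V/def2-TZVP//B3LYP-D3(BJ)/def2-SVP in the gas phase of the 3-nitrophenyl member lies 1.1 kcal/mol above that of the 2-furyl member.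

The changed group stands on C2, and the bond to ask about is O3-C2. By bond order is meant the Wiberg bond order in the IAO basis, by charge the IAO charge, at B3LYP-D3(BJ)/def2-SVP. The optimised structures have O3-C2 at 1.92 Å at the transition state of the 3-nitrophenyl member and O3-C2 at 1.95 Å at the transition state of the 2-furyl member. For C7-C9, C7-C9 at the transition state of the 3-nitrophenyl member, 2.47 Å, is shorter than that bond at the transition state of the 2-furyl member, 2.55 Å. Within each member, O3-C2 is further along than C7-C9 at the transition state of the 3-nitrophenyl member, and at the transition state of the 2-furyl member, C7-C9 is less advanced than O3-C2. On the position along the path, the transition state is early in both members. On the reacting atoms, the two members are about the same in the charge on C7, the charge on O3, the charge on C2 and the charge on C9, all at the transition state.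

At the end of the step, the reaction energy in electronic energy between the reactant and the product, each at its lowest located minimum at ωB97M-V/def2-TZVP//B3LYP-D3(BJ)/def2-SVP in the gas phase for the 3-nitrophenyl member, -22.4 kcal/mol, is higher than that for the 2-furyl member, -25.0 kcal/mol. Last among the energies, the barrier in electronic energy above the reactant at its lowest located minimum at B3LYP-D3(BJ)/def2-SVP in the gas phase for the 2-furyl member, 21.2 kcal/mol, is lower than that for the 3-nitrophenyl member, 24.0 kcal/mol.

Does the distance of the forming bond at the transition state go along with the barrier in this pair?

In this pair the lower barrier in electronic energy above the reactant at its lowest located minimum at ωB97M-V/def2-TZVP//B3LYP-D3(BJ)/def2-SVP in the gas phase goes with the longer C7-C9 distance at the transition state.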